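B: What does it cost to make this step go: `CC(C)CN(NC(=O)c1nc2c(cccc2)s1)c1nc(C#N)nc[c:4]1[Cl:3].c1cc[n-:6]c1>>c1(C#N)nc(N(NC(=O)c2sc3c(cccc3)n2)CC(C)C)[c:4](cn1)-[n:6]1cccc1.[Cl-:3]`?

A: In kind, the step is an attack by an anionic nucleophile at a halogen-bearing aromatic carbon.

B: Walk me through the structures. Which bonds change?

A: Two of them: C4-N6 forms and C4-Cl3 breaks. The substrate carries a six-membered ring with two nitrogen atoms, and a cyano group stands on the ring carbon between those two nitrogens. C4 is a member of that ring and bears the chlorine. One neighbour of C4 carries a hydrogen. The other neighbour carries an amino nitrogen, which bears an isobutyl group and a second nitrogen, and that second nitrogen belongs to an amide. The pyrrolide brings N6, the formally negative atom of a five-membered ring.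

B: Then C4 has to take on N6 and give up the chlorine. What does the carbon look like with both atoms around it? How far is N6 from C4 in the transition state, and how far is the chlorine?

A: The computed structure has C4-N6 of length 2.02 Å and C4-Cl3 at 1.78 Å in the transition structure.

B: What do I set those lengths beside?

A: Beside them stand C4-Cl3 measuring 1.72 Å at the start of the path and C4-N6 measuring 1.42 Å at the product end.

B: And how do those two bonds look in terms of bond order?

A: Here Wiberg bond orders and charges come from GFN2-xTB. The transition state carries a bond order of 0.37 for C4-N6 in the transition state and a bond order of 0.89 for C4-Cl3.

B: Which partner is giving electrons?

A: The pyrrolide has given up charge at the transition state, and the substrate has taken up charge at the saddle point.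

B: Back to my question, then. What about the energy?

A: For the energies, the scale is gas-phase electronic energy, from the two partners' complex, if nothing else is said. The energies and coordinates stem from OrbMol v2, a neural network potential.

B: How high is the climb?

A: The step has an 8.7 kcal/mol barrier. The path was traced from one initial conformer.

B: And where does it finish, with the chloride gone from C4?

A: The computation shows a -58.8 kcal/mol reaction energy from one end of the path to the other, where the products remain together as one complex. The potential approximates ωB97M-V/def2-TZVPD. To match DFT on similar steps, the energy of the saddle point was lowered by three tenths of a kcal/mol.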